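I begin with what the forecaster had. It could see the structures on both sides and the bond that changes. It could see no number from the calculation. Here is the step: `N#Cc1[c:1]([cH:2][c:5](NC([C@]2(CC(=NN2)C(F)(F)C(F)(F)F)C)=O)cc1)C(F)(F)F.[CH3:7]>>C1C=C(C#N)[C:1](C(F)(F)F)[C@@H:2]([C:5]=1NC(=O)[C@@]1(NN=C(C(F)(F)C(F)(F)F)C1)C)[CH3:7]`. The step is an addition of a small carbon radical to a carbon of a six-membered aromatic ring.

I read the labels. C7 is the methyl carbon. C2 is a ring carbon with a hydrogen. It lies between C1, which carries the trifluoromethyl group, and C5, which carries the amide nitrogen. The cyano group sits on the ring carbon next to C1. One bond forms, C2-C7. In the product, C2 carries C7 and a hydrogen, and C1 bears the unpaired electron as drawn. C1-C2 and C5-C2 each drop to a single bond.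

Now the forecaster's reasoning. The forecaster reasoned that the ring would give up its aromatic character and gain a carbon-carbon sigma bond. It expected an early transition state from that exchange. The forecaster judged the methyl radical mildly nucleophilic. It thought this electron-poor ring would suit such a radical. The cyano group should help through its inductive pull. The amide nitrogen should help a little by stabilizing spin at C5. The trifluoromethyl group should offer little direct stabilization. The forecaster expected an electronic barrier slightly below that of plain benzene. It reasoned that joining two species into one would cost translational and rotational entropy and would add to the free energy. The forecaster inferred a stretched C2-C7 distance from the early transition state.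

I turn to the calculation. Values are gas-phase free energy (low modes treated after Grimme, 298 K, 1 atm), counted from the separated molecules. Structures and energies come from OrbMol v2, a neural network potential.

How high is the step? The computation yields a barrier of 17.2 kcal/mol. The blind forecast of 15.0 kcal/mol for the barrier lay 2.2 kcal/mol too low. Next comes a reaction energy that comes to -4.9 kcal/mol between the isolated, relaxed molecules of the two sides. One starting conformer stands behind the barrier.

Now the ring bonds at C2. The reactant has C1-C2 at 1.38 Å at the reactant end and C5-C2 measuring 1.40 Å at the path's reactant end. The transition state has a C1-C2 length of 1.40 Å at the saddle and C5-C2 measuring 1.42 Å in the transition structure. The product has a C1-C2 distance of 1.50 Å at the path's end and C5-C2 measuring 1.50 Å at the product end of the path.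

Now the new bond. The product shows C2-C7 at 1.55 Å at the path's end. The transition state shows C2-C7 measuring 2.19 Å in the transition structure. The guess of 2.27 Å for C2-C7 was 0.08 Å too long. The potential aims to copy ωB97M-V with def2-TZVPD. To match DFT on like steps, the energy of the separated reactants was raised by four tenths of a kcal/mol.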